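One bond has to be made and one has to be broken in `C[SiH:6](C)[CH2:1]/[CH:4]=[CH:2]/[N+](=O)[O-]>>C[SiH:6](C)[C@H:2]([N+](=O)[O-])[CH:4]=[CH2:1]`: Si6-C2 forms and Si6-C1 breaks. As drawn, from left to right, this step is a 1,3-silyl shift of an allylsilane. Read the two structures side by side. The silicon carries two methyl groups and a hydrogen, and all three travel with it. In the reactant the silicon sits on the methylene carbon C1, C1 is joined to C4, and C4 is double-bonded to C2, which carries the nitro group. In the product the silicon sits on C2, beside the nitro group and a hydrogen, and C1 has become the open end of a vinyl group. C1-C4 rises to a double bond. C4-C2 drops to a single bond. The silicon has to pass from one end of a three-carbon chain to the other.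

Three questions are open for anyone who wants one number for this step. How high is the saddle point? Does that number stay put when the kind of energy changes? From which point does the count start?

For all that follows, energies are given in electronic energy at ωB97M-V/def2-TZVP//B3LYP-D3(BJ)/def2-SVP in the gas phase, unless something else is named, and a barrier is counted from the reactant at its lowest located minimum. The calculation gives a barrier in electronic energy above the reactant at its lowest located minimum at ωB97M-V/def2-TZVP//B3LYP-D3(BJ)/def2-SVP in the gas phase that comes to 42.7 kcal/mol. Now the kinds of energy, one at a time. Zero-point energy comes in next, and the saddle point shows a barrier in electronic energy with zero-point energy above the reactant at its lowest located minimum at ωB97M-V/def2-TZVP//B3LYP-D3(BJ)/def2-SVP in the gas phase that comes to 41.8 kcal/mol. Enthalpy is the next kind, with a barrier in enthalpy above the reactant at its lowest located minimum at ωB97M-V/def2-TZVP//B3LYP-D3(BJ)/def2-SVP in the gas phase that comes to 41.4 kcal/mol. Going from electronic energy to enthalpy at B3LYP-D3(BJ)/def2-SVP in the gas phase lowers the barrier, counted from the reactant at its lowest located minimum, by 1.3 kcal/mol. The harmonic free energy brings a barrier in free energy (harmonic, 1 atm) above the reactant at its lowest located minimum at ωB97M-V/def2-TZVP//B3LYP-D3(BJ)/def2-SVP in the gas phase that comes to 43.0 kcal/mol.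

Soft vibrations get a treatment of their own. Grimme's handling of low modes gives each vibration an entropy between that of a harmonic oscillator and that of a free rotor, the softer the vibration the closer to the rotor, while zero-point energy and enthalpy stay harmonic. With those low modes the step shows a barrier in free energy (low modes after Grimme, 1 atm) above the reactant at its lowest located minimum at ωB97M-V/def2-TZVP//B3LYP-D3(BJ)/def2-SVP in the gas phase that comes to 42.5 kcal/mol.

The standard state is the last thing to vary. The harmonic free energy on the other standard state comes out as a barrier in free energy (harmonic, 1 M) above the reactant at its lowest located minimum at ωB97M-V/def2-TZVP//B3LYP-D3(BJ)/def2-SVP in the gas phase that comes to 43.0 kcal/mol. Its low-mode counterpart is a barrier in free energy (low modes after Grimme, 1 M) above the reactant at its lowest located minimum at ωB97M-V/def2-TZVP//B3LYP-D3(BJ)/def2-SVP in the gas phase that comes to 42.5 kcal/mol.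

And the starting point? This is one molecule, with no partner to part from. The path has a starting point of its own in the minimum at its reactant end, and from there the calculation has a barrier in electronic energy above the minimum at the reactant end of the path at ωB97M-V/def2-TZVP//B3LYP-D3(BJ)/def2-SVP in the gas phase that comes to 42.7 kcal/mol.

Where does the step lead? The step ends with a reaction energy in electronic energy between the minima at the two ends of the path at ωB97M-V/def2-TZVP//B3LYP-D3(BJ)/def2-SVP in the gas phase that comes to 1.7 kcal/mol. It also ends with a reaction energy in electronic energy between the minima at the two ends of the path at B3LYP-D3(BJ)/def2-SVP in the gas phase that comes to 2.2 kcal/mol.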